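Notes to self on this step. The forecaster saw the structures, the bonds that change, the level, the medium and what was asked, and it saw no number from the calculation. The same starting point for me, then, the drawing: `F/[CH:9]=[CH:4]/[CH:6]=[CH2:1].N#Cc1cccc([CH:7]=[O:3])c1>>N#Cc1cccc([C@H:7]2[C@H:9](F)[CH:4]=[CH:6][CH2:1][O:3]2)c1`.

As drawn, from left to right, this step is a hetero-Diels-Alder reaction of a diene with a heterodienophile.

Partner A is `[CH2:1]=[CH:6]/[CH:4]=[CH:9]/F`, which bears C1, C4, C6 and C9, and partner B is `N#Cc1cccc([CH:7]=[O:3])c1`, which bears O3 and C7.

Reading the drawing: partner A is an open chain of four carbons, with fluorine on the end carbon C9 and a bare methylene end at C1. Partner B is a benzene ring with a cyano group and an aldehyde group meta to each other, and the aldehyde carbon is C7 and its oxygen O3. Two bonds form, C9-C7 and C1-O3. C4-C6 rises to a double bond. C9-C4 drops to a single bond, C6-C1 drops to a single bond, and C7-O3 drops to a single bond. The product holds a six-membered ring with one oxygen in it, running O3, C7, C9, C4, C6, C1. The path studied here is the exo one.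

Now the forecaster's reasoning on the barrier. The forecaster reasoned that the cyano group would make the aldehyde carbon more electrophilic. It judged that fluorine would leave the diene only modestly nucleophilic. It thought that an uncatalysed addition of an aldehyde to a diene would be slow and that the gas phase would add a large entropic cost. It reasoned its way from these points to one figure for the free-energy barrier.

Then the geometry. The forecaster argued that the nucleophilic end of the diene would meet the electrophilic aldehyde carbon and that the oxygen lone pairs would be less involved, though it was probably mistaken in taking C9 for the nucleophilic end, since π donation from fluorine favours C1. It expected the carbon-carbon bond to be the shorter of the two at the transition state. It thought that fluorine on C9 would slightly retard that bond and that the difference would stay moderate. It concluded with one distance for each of the two bonds. The forecaster pictured both bonds partly formed and the transition state in the middle of the path.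

Energies come next, and the convention goes down here once: unless something else is named, barriers are counted from the separated molecules and given in free energy (harmonic, 1 M), in the gas phase, at B3LYP-D3(BJ)/def2-TZVP//B3LYP-D3(BJ)/def2-SVP. For the whole step, from one side of the arrow to the other, the calculation has a reaction energy of -0.7 kcal/mol at B3LYP-D3(BJ)/def2-TZVP//B3LYP-D3(BJ)/def2-SVP in the gas phase, in free energy (harmonic, 1 M), between the separate, relaxed molecules of the two sides. The climb to the transition state comes out as a barrier of 37.9 kcal/mol at B3LYP-D3(BJ)/def2-TZVP//B3LYP-D3(BJ)/def2-SVP in the gas phase, in free energy (harmonic, 1 M), above the separated molecules. The blind forecast of 33.0 kcal/mol for the barrier in free energy (harmonic, 1 M) above the separated molecules at B3LYP-D3(BJ)/def2-TZVP//B3LYP-D3(BJ)/def2-SVP in the gas phase came out 4.9 kcal/mol too low.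

On to the saddle point itself. The optimised structure has a C9-C7 distance of 2.14 Å at the transition state. The forecast of 2.10 Å for C9-C7 came out 0.04 Å too short, which counts as a hit. The second new bond comes in with a C1-O3 distance of 1.93 Å. The forecast of 2.30 Å for C1-O3 came out 0.37 Å too long. The guess that the carbon-carbon bond would be the shorter of the two did not hold. For scale, the finished bonds have a C9-C7 distance of 1.54 Å at the product end of the path and a C1-O3 distance of 1.41 Å.

Next, the electrons, with one definition to fix: by bond order is meant the Wiberg bond order in the IAO basis, by charge the IAO charge, at B3LYP-D3(BJ)/def2-SVP. The chain of partner A shows a bond order of 1.44 for C4-C6 at the transition state, a bond order of 1.39 for C9-C4 and a bond order of 1.41 for C6-C1. The aldehyde group of partner B shows a bond order of 1.41 for C7-O3.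

Charges, atom by atom, each beside its starting value. The methylene end has C1 with a charge of -0.28 e at the reactant end of the path, set against C1 with a charge of -0.12 e at the transition state. The oxygen has O3 with a charge of -0.37 e at the reactant end of the path, set against O3 with a charge of -0.42 e at the transition state. The fluorine-bearing end has C9 with a charge of 0.16 e at the reactant end of the path, set against C9 with a charge of 0.14 e at the transition state. The aldehyde carbon has C7 with a charge of 0.25 e at the reactant end of the path, set against C7 with a charge of 0.13 e at the transition state. Per molecule, partner A has given up 0.23 e of charge at the transition state, and partner B has taken up 0.23 e of charge at the transition state.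

How far have the two new bonds come? The saddle point carries a bond order of 0.40 for C9-C7 at the transition state and a bond order of 0.42 for C1-O3. C9-C7 stands at 42% of its change in bond order, and C1-O3 stands at 44% of its change in bond order. The two forming bonds have made 43% of their change in bond order on average, with a synchronicity of 0.98 at the transition state. At the transition state, C1-O3 and C9-C7 are about equally far along, and the path has a single stage. The blind forecast that the transition state would be central holds: the transition state is central. For steps of this kind the more reliable ωB97M-V/def2-TZVP puts the reaction energy about 8 kcal/mol lower than B3LYP-D3(BJ)/def2-TZVP does, which would make it about -9 kcal/mol in free energy for this step.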